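Notes to self on one ring closure, `c1ccc([C:7]([CH:8]=[C:5]=[O:3])=[O:2])cc1.C[N:1]=[CH2:4]>>C[N:1]1[C:5](=[O:3])[CH:8]=[C:7](c2ccccc2)[O:2][CH2:4]1`. Start with what sits where. In `c1ccc([C:7]([CH:8]=[C:5]=[O:3])=[O:2])cc1` the ketene carbon C5 carries O3 on one side and C8 on the other. C8 bears one hydrogen and is joined to C7, the carbonyl carbon that holds O2 and the phenyl ring. In `C[N:1]=[CH2:4]` the nitrogen N1 carries a methyl group, and C4 is a plain methylene end. Going to `C[N:1]1[C:5](=[O:3])[CH:8]=[C:7](c2ccccc2)[O:2][CH2:4]1`, O2-C4 forms and C5-N1 forms, which closes the ring. As drawn, C7-C8 rises to a double bond, while O2-C7, C8-C5 and C4-N1 each drop to a single bond.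

Before any number, the view from the structures alone. The forecaster reasoned that C5 should be the most electrophilic site of the acylketene, since it sits between the cumulated oxygen and the conjugated benzoyl group. It reasoned that N1 with its lone pair would be the nucleophilic end. Both partners are small in the forecaster's view, so the climb was expected to cost little, though still a clear positive amount. For the energy of reaction the forecaster argued that trading the cumulated ketene for an amide carbonyl should pay well, and that turning the imine pi bond into sigma bonds would add to this. The forecaster thought the enol ether double bond of the product would stay conjugated with the phenyl ring and the carbonyl group, so a strongly exothermic step was expected.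

Convention for the energies: what follows is electronic energy at ωB97M-V/def2-TZVP on geometries from B3LYP-D3(BJ)/def2-SVP in the gas phase wherever nothing else is named, with each barrier counted from the separated molecules. For the saddle point the calculation finds a 0.4 kcal/mol barrier in electronic energy above the separated molecules at ωB97M-V/def2-TZVP//B3LYP-D3(BJ)/def2-SVP in the gas phase. On the height of the climb, the blind forecast of 12.0 kcal/mol for the barrier in electronic energy above the separated molecules at ωB97M-V/def2-TZVP//B3LYP-D3(BJ)/def2-SVP in the gas phase lies 11.6 kcal/mol over the calculated value. The two sides of the equation are linked by a reaction energy in electronic energy between the separate, relaxed molecules of the two sides at ωB97M-V/def2-TZVP//B3LYP-D3(BJ)/def2-SVP in the gas phase that comes to -39.9 kcal/mol. The blind forecast of -33.0 kcal/mol for the reaction energy in electronic energy between the separate, relaxed molecules of the two sides at ωB97M-V/def2-TZVP//B3LYP-D3(BJ)/def2-SVP in the gas phase lies 6.9 kcal/mol over the calculated value.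

Now the kinds of energy. With vibrations at rest included, going from electronic energy to electronic energy with zero-point energy at B3LYP-D3(BJ)/def2-SVP in the gas phase raises the barrier, counted from the separated molecules, by 1.4 kcal/mol. Next, going from electronic energy to enthalpy at B3LYP-D3(BJ)/def2-SVP in the gas phase moves the barrier, counted from the separated molecules, by 1.0 kcal/mol, which counts as about the same. The free energy of activation is the difference in free energy between the saddle point and the starting molecules, with thermal and entropy terms at a chosen temperature and standard state included. For that quantity, going from electronic energy to free energy (harmonic, 1 atm) at B3LYP-D3(BJ)/def2-SVP in the gas phase raises the barrier, counted from the separated molecules, by 13.3 kcal/mol. At the other standard state the same saddle point has an 11.8 kcal/mol barrier in free energy (harmonic, 1 M) above the separated molecules at ωB97M-V/def2-TZVP//B3LYP-D3(BJ)/def2-SVP in the gas phase.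

Then the level of theory on fixed geometries: keeping the structures of the saddle point and of the minima on both sides as B3LYP-D3(BJ)/def2-SVP gave them, the barrier in electronic energy above the separated molecules in the gas phase is -4.8 kcal/mol at B3LYP-D3(BJ)/def2-SVP, 0.0 kcal/mol at ωB97X-D/6-311+G(d,p), -2.6 kcal/mol at ωB97X-D/def2-SVP, 1.3 kcal/mol at ωB97X-D/def2-TZVP and 0.4 kcal/mol at ωB97M-V/def2-TZVP. Against the geometry's own level, in electronic energy in the gas phase, the change from B3LYP-D3(BJ)/def2-SVP to ωB97X-D/def2-TZVP//B3LYP-D3(BJ)/def2-SVP raises the barrier, counted from the separated molecules, by 6.1 kcal/mol. The value I want to carry along for later is a 14.3 kcal/mol barrier in free energy (low modes after Grimme, 1 atm) above the separated molecules at ωB97M-V/def2-TZVP//B3LYP-D3(BJ)/def2-SVP in the gas phase.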